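`Br[C:7]#[N+:1][O-:9].C[C:6](c1ncco1)=[O:8]>>C[C@@:6]1(c2ncco2)[O:9][N:1]=[C:7](Br)[O:8]1`

`[CH:7]#[N+:1][O-:9].C[C:6](c1ncco1)=[O:8]>>C[C@:6]1(c2ncco2)[O:9][N:1]=[CH:7][O:8]1`

Read from left to right, both reactions drawn here are of one class: each is a 1,3-dipolar cycloaddition of a nitrile oxide to a carbonyl group.

One swap separates the two drawings: the bromo member has a bromine atom on C7, and the hydrogen member has a hydrogen atom there. C7 is itself a reacting atom, so the changed group sits directly on an atom that gets a new bond. Note on the nitrile oxide: it is the chain C7, N1, O9, with a triple bond C7-N1, a positive charge on N1 and a negative charge on O9. The other molecule is the same ketone in both members. Its carbonyl carbon C6 is double-bonded to O8 and carries a methyl group and an oxazole ring, attached through the ring carbon between the ring oxygen and the ring nitrogen. Two bonds form in both members: C7-O8 and O9-C6. No bond breaks outright. C7-N1 drops to a double bond, and O8-C6 drops to a single bond. Each product is a neutral five-membered ring running C6, O9, N1, C7, O8 and back to C6. On that ring, C6 carries the methyl group and the untouched oxazole ring, and C7 carries the bromine atom in the bromo member and the hydrogen atom in the hydrogen member.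

No lower barrier is named where the two lie within 1.0 kcal/mol; the energies at both levels rest on the geometries optimised at B3LYP-D3(BJ)/def2-SVP; for either member a barrier is the height above the separated molecules; the kind of energy and the medium stay the same throughout: electronic energy, in the gas phase.

At B3LYP-D3(BJ)/def2-SVP the calculation gives 8.9 kcal/mol for the bromo member and 12.6 kcal/mol for the hydrogen member: the bromo member has the lower barrier, by 3.7 kcal/mol.

The bromo member comes to a barrier of 11.7 kcal/mol at ωB97M-V/def2-TZVP, the hydrogen member to one of 15.8 kcal/mol; the bromo member's is the lower by 4.1 kcal/mol.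

The bromo member's barrier moves by +2.8 kcal/mol from B3LYP-D3(BJ)/def2-SVP to ωB97M-V/def2-TZVP, the hydrogen member's by +3.2 kcal/mol; the gap, the hydrogen member's barrier less the bromo member's, goes from +3.7 kcal/mol to +4.1 kcal/mol: a move of 0.4 kcal/mol.

Taking the counted pairs of the class together, 38 pairs of 39 reactions, the same change of level moves a barrier by 2.1 kcal/mol in the median and a pair's gap by 0.2 kcal/mol, sizes without sign; eight of ten gaps move by 0.6 kcal/mol or less; the order that is called at B3LYP-D3(BJ)/def2-SVP, in 33 pairs, stands at ωB97M-V/def2-TZVP in 31, is turned round in none and is too close to call in 2; this pair is one of those counted.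

When a further pair of the class is taken up, the gap at B3LYP-D3(BJ)/def2-SVP stands for the gap at ωB97M-V/def2-TZVP, give or take 0.6 kcal/mol in eight cases of ten; the barriers themselves move at least twice as far: 2.1 kcal/mol in the median against 0.2 kcal/mol; the 0.6 kcal/mol comes from the spread of the gaps' moves and says nothing of the error of either level.

With 0.4 kcal/mol, the move of this pair's gap lies within the allowance of 0.6 kcal/mol; the bromo member has the lower barrier at B3LYP-D3(BJ)/def2-SVP and at ωB97M-V/def2-TZVP alike: the order holds.

How often such an estimate holds was counted on some computed cases of the class; for further cases it may hold less often.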